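`C[N:5]1[CH2:8][C@@:9](C)(C2CCC2)[C:6]1=O`

Two bonds have to break: C9-C6 and C8-N5. They share no atom, and the reactant comes apart into two molecules. The reaction as drawn: `C[N:5]1[CH2:8][C@@:9](C)(C2CCC2)[C:6]1=O>>C[N:5]=[C:6]=O.C[C:9](C1CCC1)=[CH2:8]`. The step drawn here, read from left to right, is a [2+2] cycloreversion of a beta-lactam to an alkene and an isocyanate.

Reading the left side. The reactant holds a four-membered ring with one nitrogen and three carbons. Going round it: N5 carries a methyl group and is bonded to C8 and C6. C6 is the carbonyl carbon. C8 is a methylene. C9 is the fourth ring atom, bonded to both C6 and C8. C9 also carries a methyl group and a cyclobutyl group, and it is drawn as a stereocentre. The cyclobutyl group is a separate all-carbon ring of four atoms, and it stands unchanged on the right side.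

Reading the right side. One molecule keeps N5 and C6: N5-C6 rises to a double bond, C6 keeps its oxygen, and N5 keeps its methyl group. That is the isocyanate. The other molecule keeps C8 and C9: C9-C8 rises to a double bond, and C9 keeps its methyl and cyclobutyl groups, with its stereo mark gone.

For the numbers, unless something else is named, an energy here is an electronic energy at B3LYP-D3(BJ)/def2-SVP in the gas phase and a barrier is counted from the minimum at the reactant end of the path. For the bonds, by bond order is meant the Wiberg bond order in the IAO basis.

Now the two ring bonds, C9-C6 and C8-N5: once 5% of the stretch of the path in which the bonds change lies behind, the electronic energy at B3LYP-D3(BJ)/def2-SVP in the gas phase has come to 25.1 kcal/mol above the minimum at the reactant end of the path; C9-C6 measures 1.54 Å (bond order 0.88), C8-N5 measures 1.73 Å (0.87).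

Where does the transition state lie? 64% of the stretch of the path in which the bonds change lies before the transition state.

How far have the bond changes come there? Judged by how far the bond changes have come at the transition state, 64% on average (under 40% early, over 60% late), the transition state is late; the per cent of the stretch says where it lies on the way, which is another measure.

And what do C9-C6 and C8-N5 look like at that saddle point? Once 64% of the stretch of the path in which the bonds change lies behind, the electronic energy at B3LYP-D3(BJ)/def2-SVP in the gas phase has come to 58.2 kcal/mol above the minimum at the reactant end of the path; C9-C6 measures 1.90 Å (bond order 0.44), C8-N5 measures 2.24 Å (0.22).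

How high is the barrier? The calculation gives a 58.2 kcal/mol barrier above the minimum at the reactant end of the path, in electronic energy at B3LYP-D3(BJ)/def2-SVP in the gas phase. Beside it stands a 60.7 kcal/mol barrier above the minimum at the reactant end of the path, in electronic energy at ωB97M-V/def2-TZVP//B3LYP-D3(BJ)/def2-SVP in the gas phase.

Do C9-C6 and C8-N5 change together or one after the other? Along the path C9-C6 lags behind C8-N5. C8-N5 has made half of its change by 48% of the stretch of the path in which the bonds change, and C9-C6 has made half of its change by 63% of that stretch.

On the product side of the saddle point, look at C9-C6 and C8-N5 once more: once 97% of the stretch of the path in which the bonds change lies behind, the electronic energy at B3LYP-D3(BJ)/def2-SVP in the gas phase has come to 44.4 kcal/mol above the minimum at the reactant end of the path; C9-C6 measures 2.28 Å (bond order 0.09), C8-N5 measures 2.44 Å (0.02).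

At 97% of that stretch the path is not yet at its end: the energy there lies 32.7 kcal/mol above the minimum at the product end of the path. The step comes out with an 11.7 kcal/mol reaction energy between the minima at the two ends of the path, in electronic energy at B3LYP-D3(BJ)/def2-SVP in the gas phase.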